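Take one hydrogen off `C=C`, put a pentafluoroethyl group in its place, and you have `C=CC(F)(F)C(F)(F)F`. That is the whole change; the peracid, `CC(=O)OO`, is the same in both reactions. Written out with labels, the substituted case is `FC(F)(F)C(F)(F)[CH:3]=[CH2:4].C[C:9](=[O:8])[O:6][OH:10]>>FC(F)(F)C(F)(F)[C@@H:3]1[CH2:4][O:10]1.C[C:9]([OH:8])=[O:6]`.

The group stands on C3, and C3 is one of the atoms that gains a bond: O10, the outer oxygen of the peracid, ends up bridging C3 and C4 in the epoxide. C4-C3 drops to a single bond. In the same step O10-O6 and O10-H10 break and H10-O8 forms, while C9-O8 drops to a single bond and O6-C9 rises to a double bond, leaving acetic acid.

A chemist looking at these two drawings has three questions. How high is the barrier once C3 carries the group? Do C3 and C4 take up O10 evenly, or does one end get there first? Where does H10 stand on its way from O10 to O8?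

The barrier comes first. What follows is electronic energy at ωB97M-V/def2-TZVP on geometries from B3LYP-D3(BJ)/def2-SVP in the gas phase wherever nothing else is named, with each barrier counted from the separated molecules. In the calculation, from the hydrogen member to the pentafluoroethyl member the barrier in electronic energy above the separated molecules at ωB97M-V/def2-TZVP//B3LYP-D3(BJ)/def2-SVP in the gas phase goes up by 3.4 kcal/mol, from 26.4 kcal/mol to 29.8 kcal/mol.

Now to the two transition states, one bond at a time. Throughout, by bond order is meant the Wiberg bond order in the IAO basis, at B3LYP-D3(BJ)/def2-SVP. As for the place on the path, the transition state is early in both members.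

The next thing to compare is C4-O10, the bond to the carbon that carries two hydrogens in both members. C4-O10 at the transition state of the hydrogen member, 2.02 Å, is longer than that bond at the transition state of the pentafluoroethyl member, 1.95 Å. Set against C3-O10 inside each structure, C4-O10 at the transition state of the pentafluoroethyl member, 1.95 Å, is shorter than C3-O10, 2.03 Å, while C4-O10 at the transition state of the hydrogen member, 2.02 Å, and C3-O10, 2.04 Å, are about the same. By progress in bond order, at the transition state of the hydrogen member, C4-O10 and C3-O10 are about equally far along.

Then comes the hydrogen in transit, and the new bond H10-O8 is the one to measure. H10-O8 at the transition state of the pentafluoroethyl member, 1.50 Å, is shorter than that bond at the transition state of the hydrogen member, 1.56 Å. Against the old bond O10-H10, O10-H10 at the transition state of the pentafluoroethyl member, 1.04 Å, is shorter than H10-O8, 1.50 Å, and H10-O8 at the transition state of the hydrogen member, 1.56 Å, is longer than O10-H10, 1.02 Å. By progress, at the transition state of the pentafluoroethyl member, H10-O8 and O10-H10 are about equally far along. Set beside the carbon-oxygen bonds, at the transition state of the pentafluoroethyl member, C4-O10 is further along than H10-O8, and at the transition state of the hydrogen member, H10-O8 is less advanced than C4-O10.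

That leaves O10-O6, the peroxide link. For that bond and the others still open, the two members are about the same in the C3-O10 distance, the O10-H10 distance, the O10-O6 distance, the mean share of their change in bond order that the several forming and breaking bonds have made and the synchronicity, all at the transition state.

On the product side, the reaction energy in electronic energy between the separate, relaxed molecules of the two sides at ωB97M-V/def2-TZVP//B3LYP-D3(BJ)/def2-SVP in the gas phase for the hydrogen member, -47.8 kcal/mol, and that for the pentafluoroethyl member, -47.4 kcal/mol, are about the same.

The barrier has one more entry in the calculation: the barrier in electronic energy above the separated molecules at B3LYP-D3(BJ)/def2-SVP in the gas phase for the pentafluoroethyl member, 17.9 kcal/mol, is higher than that for the hydrogen member, 16.0 kcal/mol.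

And the H10-O8 distance at the transition state, how does it go with the barrier in this pair?

In this pair the lower barrier in electronic energy above the separated molecules at ωB97M-V/def2-TZVP//B3LYP-D3(BJ)/def2-SVP in the gas phase goes with the longer H10-O8 distance at the transition state.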